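In `CC(C)[C:3]#[N+:9][O-:1].CN(C)C(=O)[C:2]#[N:4]>>CC(C)[c:3]1[n:9][o:1][c:2](C(=O)N(C)C)[n:4]1`, an isopropyl group sits on C3 and a dimethylamide group sits on C2. C3 is bonded to N9 and N9 to O1, with a positive formal charge on N9 and a negative one on O1, while C2 is joined to N4 by a triple bond. Two bonds form, C3-N4 and O1-C2, and the drawn product holds a ring of five atoms. The step drawn here, read from left to right, is a 1,3-dipolar cycloaddition of a nitrile oxide to a cyano group.

What has to be known before this step can be given a barrier? How high does the saddle point lie, in which kind of energy, and counted from which starting point? The setting, unless another is named: electronic energy, ωB97M-V/def2-TZVP//B3LYP-D3(BJ)/def2-SVP, the gas phase, with a barrier measured from the separated molecules. In those terms the calculation arrives at a barrier of 9.8 kcal/mol above the separated molecules, in electronic energy at ωB97M-V/def2-TZVP//B3LYP-D3(BJ)/def2-SVP in the gas phase.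

Is that bare number enough? Vibrations are the next thing to ask about. With zero-point energy the same saddle point carries a barrier of 10.4 kcal/mol above the separated molecules, in electronic energy with zero-point energy at ωB97M-V/def2-TZVP//B3LYP-D3(BJ)/def2-SVP in the gas phase. The enthalpy of activation is the difference in enthalpy between the transition state and the starting molecules. For this step that quantity comes to a barrier of 10.0 kcal/mol above the separated molecules, in enthalpy at ωB97M-V/def2-TZVP//B3LYP-D3(BJ)/def2-SVP in the gas phase.

And free energy? Its harmonic form yields a barrier of 23.1 kcal/mol above the separated molecules, in free energy (harmonic, 1 atm) at ωB97M-V/def2-TZVP//B3LYP-D3(BJ)/def2-SVP in the gas phase. Going from electronic energy to free energy (harmonic, 1 atm) at B3LYP-D3(BJ)/def2-SVP in the gas phase raises the barrier, counted from the separated molecules, by 13.3 kcal/mol. With the low modes treated after Grimme, the saddle point carries a barrier of 24.0 kcal/mol above the separated molecules, in free energy (low modes after Grimme, 1 atm) at ωB97M-V/def2-TZVP//B3LYP-D3(BJ)/def2-SVP in the gas phase. Does the standard state matter? The harmonic treatment, with the standard state changed, yields a barrier of 21.2 kcal/mol above the separated molecules, in free energy (harmonic, 1 M) at ωB97M-V/def2-TZVP//B3LYP-D3(BJ)/def2-SVP in the gas phase. The Grimme treatment, changed in the same way, yields a barrier of 22.1 kcal/mol above the separated molecules, in free energy (low modes after Grimme, 1 M) at ωB97M-V/def2-TZVP//B3LYP-D3(BJ)/def2-SVP in the gas phase.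

One question is still open: counted from where? Every value so far starts from the separated molecules. The two partners also form a complex, the minimum at the reactant end of the path. Counted from that complex, the calculation has a barrier of 18.5 kcal/mol above the complex of the two partners, in electronic energy at ωB97M-V/def2-TZVP//B3LYP-D3(BJ)/def2-SVP in the gas phase. The same complex, in free energy with the Grimme treatment, goes with a barrier of 19.6 kcal/mol above the complex of the two partners, in free energy (low modes after Grimme, 1 atm) at ωB97M-V/def2-TZVP//B3LYP-D3(BJ)/def2-SVP in the gas phase. How far apart do the two zeros lie? Counted from the complex of the two partners the barrier in electronic energy at B3LYP-D3(BJ)/def2-SVP in the gas phase is 10.7 kcal/mol higher than counted from the separated molecules. One caution: in a basis of this size each partner borrows the other's basis functions once the two are close, which lowers the complex and the transition state by a few kcal/mol against the separated molecules (basis-set superposition).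

Where does the step lead? The step has a reaction energy of -49.9 kcal/mol between the minima at the two ends of the path, in electronic energy at ωB97M-V/def2-TZVP//B3LYP-D3(BJ)/def2-SVP in the gas phase. The path has a reaction energy of -43.4 kcal/mol between the minima at the two ends of the path, in electronic energy at B3LYP-D3(BJ)/def2-SVP in the gas phase.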